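Put yourself where the forecaster stood. It could see the structures, the bonds that change, the level of theory, the medium and what was being asked. It could not see a single number from the calculation. You start as it did, from the drawing: `C[c:5]1[n:7][n:2][n:4](-c2cccc(Cl)c2)[n:6]1>>C[C:5]#[N+:6][N-:4]c1cccc(Cl)c1.[N:7]#[N:2]`.

As drawn, from left to right, this step is a loss of dinitrogen from a 2-substituted tetrazole to a nitrile imine.

Read the left side atom by atom. The five-membered ring runs C5, N7, N2, N4, N6 and back to C5. C5 carries the methyl group, and N4 carries the chlorophenyl ring. Which bonds go? C5-N7 and N4-N2 break, and that frees N7 and N2 as `N#N`. What stays behind? The chain of C5, N6 and N4 remains with its methyl and aryl groups, drawn as `C[C:5]#[N+:6][N-:4]c1cccc(Cl)c1`. That fragment has a triple bond from C5 to N6, a formal plus charge on N6 and a formal minus charge on N4.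

Now, how high should the barrier be? The forecaster reasoned that nothing would form between fragments. It reasoned that the barrier would then be the cost of disrupting a stabilized ring and of building a dipole with only modest stabilization of its own. It guessed a single figure for the free-energy barrier from that cost.

What should the transition state look like? The forecaster argued that the transition state would be late because the reactant would start out strongly stabilized and because the dipole and the dinitrogen would have to be largely formed before the energy could begin to fall.

And the two breaking bonds? The forecaster expected C5-N7 to be the longer of the two at the transition state. It reasoned that carbon-nitrogen single bonds would run intrinsically longer than nitrogen-nitrogen ones. It argued that the aryl group would assist the relocation of charge to N4 and would let N4-N2 stay the shorter one.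

Now you turn to the calculation, beginning with the energies. Unless the sentence names something else, read every energy as free energy (harmonic, 1 M) at M06-2X/def2-TZVP on geometries from B3LYP-D3(BJ)/def2-SVP in the gas phase and every barrier as measured from the minimum at the reactant end of the path.

Compare the two ends of the path, and you get a 5.1 kcal/mol reaction energy in free energy (harmonic, 1 M) between the minima at the two ends of the path at M06-2X/def2-TZVP//B3LYP-D3(BJ)/def2-SVP in the gas phase. How high is the pass between them? The calculation gives a 40.3 kcal/mol barrier in free energy (harmonic, 1 M) above the minimum at the reactant end of the path at M06-2X/def2-TZVP//B3LYP-D3(BJ)/def2-SVP in the gas phase. The blind forecast of 37.0 kcal/mol for the barrier in free energy (harmonic, 1 M) above the minimum at the reactant end of the path at M06-2X/def2-TZVP//B3LYP-D3(BJ)/def2-SVP in the gas phase came out 3.3 kcal/mol too low.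

What kind of point sits at the top? The saddle point has a single imaginary frequency of 440i cm-1. Of the stretching of the two breaking bonds in the imaginary mode, C5-N7 makes up 88%. Does anything interrupt the way up? The path runs in one stage.

Next, the geometry, one bond at a time. In the tetrazole ring you find C5-N7 measuring 1.36 Å at the reactant end of the path. The optimised saddle structure has C5-N7 measuring 1.78 Å at the transition state. The forecast of 2.05 Å for C5-N7 came out 0.27 Å too long.

Now take the nitrogen-nitrogen bond that breaks. The ring starts with N4-N2 measuring 1.33 Å at the reactant end of the path. At the top of the pass the structure shows N4-N2 measuring 2.19 Å at the transition state. The forecast of 1.95 Å for N4-N2 came out 0.24 Å too short.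

How far have the bonds come at that point? For this question, by bond order is meant the Wiberg bond order in the IAO basis, by charge the IAO charge, at B3LYP-D3(BJ)/def2-SVP. The bond order of C5-N7 at the transition state, 0.54, is larger than that of N4-N2, 0.31. The drawn products have triple bonds at C5-N6 and N2-N7, and at the saddle point the calculation has a bond order of 1.91 for C5-N6 at the transition state and a bond order of 2.52 for N2-N7.

Put on a scale of progress, C5-N7 stands at 59% of its change in bond order, and N4-N2 stands at 76% of its change in bond order. On the sequence, along the path C5-N7 lags behind N4-N2, and the step has a synchronicity of 0.88 at the transition state. The two breaking bonds have made 68% of their change in bond order on average at the transition state. The blind forecast that the transition state would be late holds: the saddle point is late.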